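`Cc1ccc([C@@H]2C[C:4](=[O:6])c3ccccc3N2)cc1C.[IrH+:3]1<-2<-3<-4<-5(<-[c-]6([c]2(C)[c]3(C)[c]5(C)[c]64C)C)<-[NH2:7]CC[N:5]1S(C)(=O)=O`

Next to the metal Ir3 sit hydride H3, nitrogen N7 carrying H7, and nitrogen N5. Here is the whole step, an aryl dihydroquinolinone ketone meeting an iridium hydride complex: `Cc1ccc([C@@H]2C[C:4](=[O:6])c3ccccc3N2)cc1C.[IrH+:3]1<-2<-3<-4<-5(<-[c-]6([c]2(C)[c]3(C)[c]5(C)[c]64C)C)<-[NH2:7]CC[N:5]1S(C)(=O)=O>>Cc1ccc([C@@H]2C[C@H:4]([OH:6])c3ccccc3N2)cc1C.[Ir+:3]1<-2<-3<-4<-5([NH:7]CC[N:5]1S(=O)(=O)C)<-[c]1([c]2(C)[c]3(C)[c-]5(C)[c]14C)C`

The ligands of Ir3 at the start include pentamethylcyclopentadienyl and a mesylated ethylenediamine. A neural network potential named OrbMol v2 provided both energies and geometries. An arrow shows a ligand atom that lends electrons to the metal, and arrows from neighbouring carbons stand together for one side-on hold. The charges drawn on the metal and on its ring cancel, and the complex is neutral. On the ketone side, C4 carries O6 and sits in a ring fused to a benzene ring, and the ring nitrogen is bonded to that benzene ring. The ring carbon beside that nitrogen carries a dimethylphenyl group. The two drawn molecules lie together as a single complex at the start and at the end. The step is a transfer of two hydrogens, one from iridium and one from nitrogen, to a carbonyl group. In the drawing C4-H3 and O6-H7 form while Ir3-H3 and N7-H7 break. The aromatic ring on C4 faces the ring ligand of Ir3, and the opposite arrangement was not computed.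

The forecaster saw the structures, the type of step, the method and a remark on the start, but no number. It reasoned that a hydride is delivered well only to a willing acceptor, and it judged this ketone a reluctant one. The ring nitrogen donated through the benzo ring into C4, and it took that push-pull arrangement as weakening the carbonyl carbon and costing conjugation once C4 turned tetrahedral, which pushed both barrier and end energy up relative to a simple aryl ketone. Against that it counted the sulfonyl group, which it thought made the proton on N7 more acidic and drew electron density off the metal, with the proton running ahead of or alongside the hydride in one concerted passage through a six-membered ring. It gave the contact between the aromatic ring on C4 and the ring ligand only a small credit, as much of that contact already existed in the starting form. Weighing all this, it settled on a modest barrier. It pictured the product complex as an unsaturated amide of iridium, partly eased by the nitrogen feeding the metal and by the new alcohol held against it, and with the lost conjugation it put the end above the start. It reasoned that a step ending above its start pointed to a somewhat late saddle point, with the strong Ir3-H3 bond stretched only partway and H3 already well in toward C4.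

Now the calculated path. At the start Ir3-H3 is 1.59 Å, at the transition state 1.82 Å. For Ir3-H3 at the transition state the guess came to 1.74 Å, 0.08 Å too short. At the transition state C4-H3 is 1.28 Å, at the end 1.10 Å. The guess for C4-H3 in the transition state, 1.50 Å, ended up 0.22 Å too long. The hydride still bridges metal and carbon at the saddle point, nearer to carbon, while the proton is on the move. N7-H7 goes from 1.02 Å at the start to 1.24 Å at the saddle. O6-H7 is 0.97 Å at the end. The saddle-point length of O6-H7 is left out, as the method fixes it less well. At the saddle point O6-C4 measures 1.32 Å; it is 1.22 Å at the start and 1.43 Å at the end. Ir3-N7 passes from 2.15 Å through 2.10 Å at the saddle to 1.93 Å. At the saddle point Ir3-N5 measures 2.08 Å; it is 2.11 Å at the start and 2.04 Å at the end. The angle Ir3-H3-C4 is 156° at the saddle. The angle N7-H7-O6 measures 163° at the saddle point.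

OrbMol v2 aims to copy ωB97M-V/def2-TZVPD; a small network taught at that level on like steps corrected the electronic energies. On to the energies. Gas-phase electronic energy is meant, counted from the starting form. The step has an activation barrier of 31.3 kcal/mol. The barrier is counted from one conformer and arrangement of the partners, and a lower one is not ruled out. On the barrier the forecaster said 13.0 kcal/mol, which is 18.3 kcal/mol too low. The step ends 6.7 kcal/mol above its start. The guess for the end minus the start, 7.0 kcal/mol, turned out 0.3 kcal/mol too high. The product complex has a barrier that comes to 24.6 kcal/mol for the way back. Electronic energies contain no zero-point energy, and a hydrogen moves in this step.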